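`C[C:1]1(C)[O:5][CH:3]=[C:9]1C(=O)C(F)(F)F>>C[C:1](C)=[C:9](C(=O)C(F)(F)F)[CH:3]=[O:5]`

`C[C:1]1(C)[O:5][CH:3]=[C:9]1c1cccc(C(F)(F)F)c1>>C[C:1](C)=[C:9](c1cccc(C(F)(F)F)c1)[CH:3]=[O:5]`

The pair shown is made of two reactions of a single class: from left to right as drawn, a four-electron ring opening of a 2H-oxete each time.

The trifluoroacetyl member and the 3-(trifluoromethyl)phenyl member share one reacting core: each left-hand side holds a four-membered ring of one oxygen and three carbons. Within that ring, O5 links C1 and C3, C3 is double-bonded to C9, and a single bond joins C9 to C1, which bears two methyl groups. On each right-hand side the ring is gone, and an open chain stands in its place, with an aldehyde group at C3. In both members the O5-C1 bond breaks. O5-C3 rises to a double bond, C9-C1 rises to a double bond, and C3-C9 drops to a single bond.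

The one group that is changed stands on C9, on the left-hand side as on the right-hand side, and so sits directly on an atom whose bonds change. C9 is a ring atom on the left-hand side; on the right-hand side it is the chain atom between C1 and C3. In the trifluoroacetyl member, C9 carries the carbonyl carbon of the trifluoroacetyl group, and that carbon bears a trifluoromethyl group. In the 3-(trifluoromethyl)phenyl member, C9 carries a carbon of a benzene ring, and a trifluoromethyl group stands at the meta position of that ring.

Both reaction energies are defined alike: the difference between the reactant and the product, each at its lowest located minimum, with the left-hand side subtracted; the structures of reactants and products were optimised once, at B3LYP-D3(BJ)/def2-SVP, and both levels use them; the four reaction energies are electronic energies, computed for the gas phase; two reaction energies within 1.0 kcal/mol of each other are too close to call; otherwise the more negative one is named as the lower.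

The trifluoroacetyl member has a reaction energy of -13.3 kcal/mol at B3LYP-D3(BJ)/def2-SVP, the 3-(trifluoromethyl)phenyl member one of -18.7 kcal/mol: the 3-(trifluoromethyl)phenyl member is lower in reaction energy by 5.4 kcal/mol.

The reaction energies at B3LYP-D3(BJ)/def2-TZVP are -13.0 kcal/mol (the trifluoroacetyl member) and -19.6 kcal/mol (the 3-(trifluoromethyl)phenyl member): a difference of 6.6 kcal/mol, and the 3-(trifluoromethyl)phenyl member lies lower.

The 3-(trifluoromethyl)phenyl member's reaction energy less the trifluoroacetyl member's equals the energy of an exchange on paper, in which the 3-(trifluoromethyl)phenyl member's reaction runs forwards and the trifluoroacetyl member's backwards.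

Putting B3LYP-D3(BJ)/def2-TZVP in place of B3LYP-D3(BJ)/def2-SVP shifts the trifluoroacetyl member's reaction energy by +0.3 kcal/mol and the 3-(trifluoromethyl)phenyl member's by -0.9 kcal/mol; the difference was -5.4 kcal/mol and becomes -6.6 kcal/mol: a change of 1.2 kcal/mol.

From 264 reactions of this class 368 pairs were formed and counted: one reaction energy shifts by 0.9 kcal/mol and a pair's difference by 0.6 kcal/mol (median sizes); in eight pairs out of ten the difference changes by 1.2 kcal/mol at most; 303 pairs can be ranked at B3LYP-D3(BJ)/def2-SVP, and at B3LYP-D3(BJ)/def2-TZVP the ranking is unchanged in 286, reversed in none and lost, as too close, in 17; that count includes this pair.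

If the pair is a new one of this class, carry the difference at B3LYP-D3(BJ)/def2-SVP over unchanged; eight times out of ten the difference at B3LYP-D3(BJ)/def2-TZVP lies within 1.2 kcal/mol of that; of the 303 ranked pairs the ranking survives in 286; the 0.6 kcal/mol of a difference compares with 0.9 kcal/mol for a reaction energy on its own: larger, though not double; the 1.2 kcal/mol reflects how the differences scatter, not how accurate either level is.

Carried over unchanged, this pair's difference would be off by 1.2 kcal/mol, within the 1.2 kcal/mol allowed; at B3LYP-D3(BJ)/def2-SVP as at B3LYP-D3(BJ)/def2-TZVP, the lower reaction energy belongs to the 3-(trifluoromethyl)phenyl member.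

How often such an estimate holds was counted on some computed cases of the class; for further cases it may hold less often.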